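Question: how high is the barrier for the ring closure `Cl[C:7]#[N+:3][O-:1].O=[N+]([O-])/[CH:2]=[CH:6]/C1CC1>>O=[N+]([O-])[C@@H:2]1[C:7](Cl)=[N:3][O:1][C@H:6]1C1CC1`, and what does its transition state look like?

The forecaster thought at once of a single-step cycloaddition in which the two new bonds would not advance alike. The forecaster reasoned that the nitro group would leave C2 able to take up negative charge, and that the cyclopropyl group on C6 would support a developing positive centre. Mistaking C2 for the electrophilic carbon, which in this nitroalkene is C6, it reasoned that electron density would flow from C7 into C2, so that the carbon-carbon contact should be the tighter one at the saddle point. The oxygen end was expected to hang back, with a clearly wider gap to C6. For the barrier, the forecaster argued that the dipole should be reactive, that its chlorine would make it a good acceptor, and that the frontier orbitals of the alkene should suit it. The forecaster judged that trading two pi bonds for two sigma bonds would release much energy, and that this would place the saddle point early. It thought that the binding of the pre-reaction complex would have to be paid on top when the barrier is counted from there.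

Now the structures and the calculation. To fix the names, partner A is `[O-:1][N+:3]#[C:7]Cl`, which bears O1, N3 and C7, and partner B is `O=[N+]([O-])/[CH:2]=[CH:6]/C1CC1`, which bears C2 and C6. As drawn, C7-C2 forms and O1-C6 forms, and the product holds a ring of five atoms made of O1, N3, C7, C2 and C6. The nitro group stays on C2, the cyclopropyl group on C6 and the chlorine on C7.

The geometry comes next. The optimised saddle point shows a C7-C2 distance of 2.25 Å at the transition state. On that carbon-carbon contact, the forecast of 2.15 Å for C7-C2 is 0.10 Å shorter than the calculated value and counts as a hit. At the oxygen end the same structure has an O1-C6 distance of 2.33 Å. The forecast of 2.55 Å for O1-C6 is 0.22 Å longer than the calculated value.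

How far have the bonds come at this point? A word on the measures: the bond orders are of Wiberg's kind, in the IAO basis and the charges are IAO charges, at B3LYP-D3(BJ)/def2-SVP. In these terms C7-C2 stands at 26% of its change in bond order at the transition state, and O1-C6 stands at 23% of its change in bond order. The computed averages say that the two forming bonds have made 24% of their change in bond order on average. As to where the saddle point lies on the path, the blind forecast that the transition state would be early holds: this is an early transition state.

What does reaching this geometry cost each molecule? For all energies, energies are given in electronic energy at ωB97M-V/def2-TZVP//B3LYP-D3(BJ)/def2-SVP in the gas phase, unless something else is named, and a barrier is counted from the complex of the two partners. Splitting the saddle point into its two fragments shows that the electronic distortion energy of partner A at B3LYP-D3(BJ)/def2-SVP in the gas phase, 14.4 kcal/mol, is larger than that of partner B, 4.1 kcal/mol. Against this cost stands an electronic interaction energy of -14.5 kcal/mol between the two distorted partners at the transition state at B3LYP-D3(BJ)/def2-SVP in the gas phase.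

The remaining item is the height of the climb. The path ends with a reaction energy of -48.9 kcal/mol in electronic energy between the minima at the two ends of the path at ωB97M-V/def2-TZVP//B3LYP-D3(BJ)/def2-SVP in the gas phase. For the climb itself the calculation finds a barrier of 15.1 kcal/mol in electronic energy above the complex of the two partners at ωB97M-V/def2-TZVP//B3LYP-D3(BJ)/def2-SVP in the gas phase. Set against this number, the blind forecast of 12.0 kcal/mol for the barrier in electronic energy above the complex of the two partners at ωB97M-V/def2-TZVP//B3LYP-D3(BJ)/def2-SVP in the gas phase lies 3.1 kcal/mol under the calculated value.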